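`N#CC[C:9]#[N+:7][S-:2].C/[CH:8]=[N:1]/C`

Two bonds have to be made, C9-N1 and S2-C8, and the drawing shows where they go: `N#CC[C:9]#[N+:7][S-:2].C/[CH:8]=[N:1]/C>>C[C@H:8]1[S:2][N:7]=[C:9](CC#N)[N:1]1C`. Nothing breaks outright, but N1-C8 drops to a single bond, and the triple bond C9-N7 ends as a double bond. As drawn, from left to right, this step is a 1,3-dipolar cycloaddition of a nitrile sulfide to an imine. Of the two molecules, partner A is `N#CC[C:9]#[N+:7][S-:2]`, which bears S2, N7 and C9, and partner B is `C/[CH:8]=[N:1]/C`, which bears N1 and C8.

What sits on the reacting atoms? C9 carries a methylene group with a cyano group on it, C8 carries a hydrogen and a methyl group, and N1 carries another methyl group. S2 is bonded only to N7, and the formal charges stand on these two atoms, positive on N7 and negative on S2. The product is a five-membered ring, `C[C@H]1SN=C(CC#N)N1C`.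

Two questions are open. Do the two new bonds grow at one pace, and which partner supplies electrons to the other? Geometry comes before any energy: how long are the new contacts at the saddle point? The optimised structure has C9-N1 at 2.02 Å and S2-C8 at 3.10 Å at the transition state. For scale, the path ends with C9-N1 at 1.38 Å at the product end of the path and S2-C8 at 1.86 Å.

Lengths alone leave the electronic progress open, and for that, charges are IAO charges and bond orders are Wiberg bond orders in the IAO basis, at B3LYP-D3(BJ)/def2-SVP. The calculation finds that the bond order of C9-N1 at the transition state, 0.32, is larger than that of S2-C8, 0.13. C9-N1 has made 28% of its change in bond order at the transition state, and S2-C8 has made 13% of its change in bond order. The two old bonds stand at a bond order of 2.19 for C9-N7 and a bond order of 1.76 for N1-C8. The structure as a whole carries a synchronicity of 0.64 at the transition state. As for its place on the path, this is an early transition state.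

Which way do the electrons go? Partner B has given up 0.16 e of charge at the transition state, and partner A has taken up 0.16 e of charge at the transition state. What do the frontier orbitals say on the same question? Here, the gap from the HOMO of partner A to the LUMO of partner B at B3LYP-D3(BJ)/def2-SVP, 6.4 eV, is larger than the gap from the HOMO of partner B to the LUMO of partner A at B3LYP-D3(BJ)/def2-SVP, 5.6 eV.

What does it cost to bend each partner into shape? Energies are needed from here on: barriers are counted from the separated molecules; unless something else is named they are given in electronic energy, in the gas phase, at ωB97M-V/def2-TZVP//B3LYP-D3(BJ)/def2-SVP. In the calculation, the electronic distortion energy of partner B at B3LYP-D3(BJ)/def2-SVP in the gas phase, 2.0 kcal/mol, is smaller than that of partner A, 12.9 kcal/mol. Opposite that cost stands an electronic interaction energy of -19.7 kcal/mol between the two distorted partners at the transition state at B3LYP-D3(BJ)/def2-SVP in the gas phase.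

How high is the step itself? The calculation gives a barrier in electronic energy above the separated molecules at ωB97M-V/def2-TZVP//B3LYP-D3(BJ)/def2-SVP in the gas phase that comes to -1.0 kcal/mol, beside a barrier in electronic energy above the complex of the two partners at ωB97M-V/def2-TZVP//B3LYP-D3(BJ)/def2-SVP in the gas phase that comes to 8.2 kcal/mol. The minus sign means that the saddle point lies below the separated molecules, which first bind to a complex 9.2 kcal/mol below them. And where does the step end? Its end point comes out as a -54.4 kcal/mol reaction energy in electronic energy between the separate, relaxed molecules of the two sides at ωB97M-V/def2-TZVP//B3LYP-D3(BJ)/def2-SVP in the gas phase.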